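What happens to each atom in this step, and what do its numbers tell me about a further step of the same class?

Start with the groups on the reacting atoms, reading them off the reaction as drawn: `O=C1CC[N+:7](=[CH2:2])[N-:3]1.CC(C)[C:9]#[C:4]C>>CC(C)[C:9]1=[C:4](C)[N:3]2C(=O)CC[N:7]2[CH2:2]1`.

The step drawn here, read from left to right, is a 1,3-dipolar cycloaddition of an azomethine imine to an alkyne.

The azomethine imine is `O=C1CC[N+:7](=[CH2:2])[N-:3]1`, a five-membered ring of a carbonyl carbon, two methylene carbons and two nitrogens. Its N7 carries a formal positive charge and a double bond to the methylene end C2, while its N3 carries a formal negative charge and is bonded to N7 and to the carbonyl carbon. The alkyne is `CC(C)[C:9]#[C:4]C`: C9 bears an isopropyl group, C4 bears a methyl group, and a triple bond joins the two. On the right stands `CC(C)[C:9]1=[C:4](C)[N:3]2C(=O)CC[N:7]2[CH2:2]1`, a neutral molecule with two five-membered rings that share the bond between the two nitrogens. Two bonds are new on this side: C2-C9 forms, joining the methylene end to the carbon with the isopropyl group, and N3-C4 forms, joining the negatively charged nitrogen to the carbon with the methyl group. C2-N7 is drawn double on the left and single on the right, and C9-C4 is drawn triple on the left and double on the right. The formal charges on N3 and N7 are gone from the right side.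

One set of geometries, optimised at B3LYP-D3(BJ)/def2-SVP, serves both levels; each reaction energy is taken between the separate, relaxed molecules of the two sides; the energies are electronic, in the gas phase.

The reaction energy of this step is -59.8 kcal/mol at B3LYP-D3(BJ)/def2-SVP, -50.1 kcal/mol at B3LYP-D3(BJ)/def2-TZVP: a shift of +9.7 kcal/mol.

Among the 448 steps counted for this class, the shift has a median of +9.2 kcal/mol, eight of ten from +8.2 kcal/mol to +10.2 kcal/mol; this step is not among those counted; it lies inside that span.

On a further step of the class, the reaction energy at B3LYP-D3(BJ)/def2-TZVP is estimated as the one at B3LYP-D3(BJ)/def2-SVP plus 9.2 kcal/mol, give or take 1.0 kcal/mol, that span's farthest reach from its median; what the margin covers is the shift's spread among the counted steps, not the error of either level.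

Worked on this step, -59.8 kcal/mol plus 9.2 kcal/mol makes -50.6 kcal/mol, against -50.1 kcal/mol at B3LYP-D3(BJ)/def2-TZVP; the difference, 0.5 kcal/mol, is inside the margin; if the 9.2 kcal/mol is left out, the gap comes to 9.7 kcal/mol.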